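On the board we have `C[C:6]#[N+:9][O-:8].C[N:3]=[CH2:5]>>C[C:6]1=[N:9][O:8][CH2:5][N:3]1C`, and the bonds to make are C6-N3 and O8-C5. C6-N3 joins the carbon of one partner to the nitrogen of the other, and O8-C5 joins the oxygen to the methylene carbon. N3-C5 drops to a single bond. C6-N9 is drawn triple on the left of the arrow and double on the right. The formal charges on N9 and O8 are gone in the product. As drawn, the product holds a ring of five atoms: C6, N9, O8, C5 and N3. At the transition state the reacting atoms form a ring of five atoms as well.

All five members share this arrow. The partner `C=NC` stays the same throughout, and what changes is the group on C6. Let us write the varied partners in a row: `C[C:6]#[N+:9][O-:8]` for methyl, `[O-:8][N+:9]#[C:6]Cl` for chloro, `C=C[C:6]#[N+:9][O-:8]` for vinyl, `[CH:6]#[N+:9][O-:8]` for hydrogen and `[O-:8][N+:9]#[C:6]C(F)(F)F` for trifluoromethyl. The group sits directly on C6, outside the ring that closes. Now we sort by the atom attached to C6: methyl, vinyl and trifluoromethyl all put a carbon there, chloro puts a chlorine and hydrogen a hydrogen. Among the three carbon groups, vinyl carries a carbon-carbon double bond and trifluoromethyl carries three fluorines.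

Two questions stand open. How high is the climb in each member? And what else changes from member to member along with it?

Let us agree on one thing for all the energies: the level is ωB97M-V/def2-TZVP//B3LYP-D3(BJ)/def2-SVP in the gas phase, the energies are given in electronic energy and a barrier is counted from the separated molecules, unless something else is named. The calculation lines the members up in rising order of the barrier in electronic energy above the separated molecules at ωB97M-V/def2-TZVP//B3LYP-D3(BJ)/def2-SVP in the gas phase: the chloro member, 7.9 kcal/mol, and the trifluoromethyl member, 8.7 kcal/mol, about the same; the vinyl member, 9.8 kcal/mol; the methyl member, 11.8 kcal/mol; the hydrogen member, 13.5 kcal/mol.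

Now we set the two sides of each arrow against each other. From the calculation we write down a reaction energy for the methyl member of -46.0 kcal/mol in electronic energy between the separate, relaxed molecules of the two sides at ωB97M-V/def2-TZVP//B3LYP-D3(BJ)/def2-SVP in the gas phase. Beside it goes a reaction energy for the chloro member of -55.8 kcal/mol in electronic energy between the separate, relaxed molecules of the two sides at ωB97M-V/def2-TZVP//B3LYP-D3(BJ)/def2-SVP in the gas phase. Next on the board comes a reaction energy for the vinyl member of -44.0 kcal/mol in electronic energy between the separate, relaxed molecules of the two sides at ωB97M-V/def2-TZVP//B3LYP-D3(BJ)/def2-SVP in the gas phase. Below that stands a reaction energy for the hydrogen member of -45.0 kcal/mol in electronic energy between the separate, relaxed molecules of the two sides at ωB97M-V/def2-TZVP//B3LYP-D3(BJ)/def2-SVP in the gas phase. One entry remains: a reaction energy for the trifluoromethyl member of -50.5 kcal/mol in electronic energy between the separate, relaxed molecules of the two sides at ωB97M-V/def2-TZVP//B3LYP-D3(BJ)/def2-SVP in the gas phase. Does the reaction energy go along with the barrier here?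

Among the five members, in six of the seven pairs that differ in both, the lower barrier in electronic energy above the separated molecules at ωB97M-V/def2-TZVP//B3LYP-D3(BJ)/def2-SVP in the gas phase goes with the lower reaction energy between the separate, relaxed molecules of the two sides, in the other one with the higher; in two further pairs the barrier differs though the reaction energy does not.

Now the distance O8-C5 at the transition state. In the optimised structures we find, in rising order of the length of O8-C5 at the transition state: the methyl member, 2.39 Å; the vinyl member, 2.45 Å; the hydrogen member, 2.51 Å, and the chloro member, 2.53 Å, about the same; the trifluoromethyl member, 2.83 Å. Does that distance go along with the barrier?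

Among the five members, in six of the eight pairs that differ in both, the lower barrier in electronic energy above the separated molecules at ωB97M-V/def2-TZVP//B3LYP-D3(BJ)/def2-SVP in the gas phase goes with the longer O8-C5 distance at the transition state, in the other two with the shorter; in one further pair the barrier differs though that distance does not.

Now the bond orders of the new bonds. Here bond orders are Wiberg bond orders in the IAO basis, at B3LYP-D3(BJ)/def2-SVP. Where on the path does the saddle point sit? In the calculation, the transition state is early in all five members. Let us look closely at the trifluoromethyl member, with its three fluorines on the carbon attached to C6. Which of the two new bonds has come further there? C6-N3 has covered 31% of the way to its product bond order at the transition state of the trifluoromethyl member, and O8-C5 has covered 10% of the way to its product bond order. Side by side on the board, C6-N3 is further along than O8-C5 at the transition state of the trifluoromethyl member.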